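Which groups sit on the reacting atoms? The step is drawn as `CC(=O)/[CH:3]=[CH:7]/[CH:8]=[CH2:5].C1CC([CH:9]=[O:6])C1>>CC(=O)[C@@H:3]1[CH:7]=[CH:8][CH2:5][C@H:9](C2CCC2)[O:6]1`. C3 carries the acetyl group and C5 is a methylene end, with C7 and C8 linking them in the diene chain. C9 is the aldehyde carbon of the second molecule, bonded to O6 and to the cyclobutyl ring.

Which bonds change? C5-C9 forms and C3-O6 forms. C7-C3 drops to a single bond, C5-C8 drops to a single bond, C9-O6 drops to a single bond, and C8-C7 rises to a double bond. The step drawn here, read from left to right, is a hetero-Diels-Alder reaction of a diene with a heterodienophile. At the transition state the reacting atoms form a ring of six atoms, and the arrangement is endo, with the acetyl carbonyl s-cis to the reacting double bond beside it.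

What should the structures lead one to expect? The forecaster reasoned that the acetyl group should withdraw electrons and weaken the diene's donation into the carbonyl. The forecaster reasoned that the aldehyde should be electron-poor as well, with nothing on the cyclobutyl group to push density back. Both partners should pull in the same direction, and the forecaster expected a barrier above that of an ordinary activated cycloaddition. For the energy of the whole step, the forecaster reasoned that trading two pi bonds for two sigma bonds should release energy. The lost conjugation of the dienone should offset part of that, and the forecaster expected a moderate release.

How high is the barrier? Unless something else is named, an energy here is an electronic energy at ωB97M-V/def2-TZVP on geometries from B3LYP-D3(BJ)/def2-SVP in the gas phase and a barrier is counted from the separated molecules. The calculation arrives at a 24.9 kcal/mol barrier above the separated molecules, in electronic energy at ωB97M-V/def2-TZVP//B3LYP-D3(BJ)/def2-SVP in the gas phase. The blind forecast of 32.0 kcal/mol for the barrier in electronic energy above the separated molecules at ωB97M-V/def2-TZVP//B3LYP-D3(BJ)/def2-SVP in the gas phase proved 7.1 kcal/mol too high.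

How much does that number depend on the level? Level after level on the same structures (the saddle point and the minima on both sides, from B3LYP-D3(BJ)/def2-SVP), the barrier in electronic energy above the separated molecules in the gas phase reads 20.0 kcal/mol at B3LYP-D3(BJ)/def2-SVP, 21.8 kcal/mol at M06-2X/6-31G(d), 25.3 kcal/mol at M06-2X/def2-TZVP, 26.6 kcal/mol at ωB97X-D/def2-TZVP and 24.9 kcal/mol at ωB97M-V/def2-TZVP. Set against the geometry's own level, in electronic energy in the gas phase, the change from B3LYP-D3(BJ)/def2-SVP to M06-2X/6-31G(d)//B3LYP-D3(BJ)/def2-SVP raises the barrier, counted from the separated molecules, by 1.8 kcal/mol. Next, in electronic energy in the gas phase, the change from B3LYP-D3(BJ)/def2-SVP to M06-2X/def2-TZVP//B3LYP-D3(BJ)/def2-SVP raises the barrier, counted from the separated molecules, by 5.3 kcal/mol. Likewise, in electronic energy in the gas phase, the change from B3LYP-D3(BJ)/def2-SVP to ωB97X-D/def2-TZVP//B3LYP-D3(BJ)/def2-SVP raises the barrier, counted from the separated molecules, by 6.6 kcal/mol.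

What does a continuum medium do to the barrier? The barrier, counted from the separated molecules, rises by 1.5 kcal/mol on the way from the gas phase into a conductor-like polarizable continuum model of toluene, at B3LYP-D3(BJ)/def2-SVP, in electronic energy, and the barrier, counted from the separated molecules, rises by 1.7 kcal/mol on the way from the gas phase into the SMD (solvation model based on density) continuum model of toluene, at B3LYP-D3(BJ)/def2-SVP, in electronic energy. Then come the remaining two models: the barrier, counted from the separated molecules, rises by 2.6 kcal/mol on the way from the gas phase into a conductor-like polarizable continuum model of acetonitrile, at B3LYP-D3(BJ)/def2-SVP, in electronic energy, and the barrier, counted from the separated molecules, rises by 2.3 kcal/mol on the way from the gas phase into the SMD (solvation model based on density) continuum model of acetonitrile, at B3LYP-D3(BJ)/def2-SVP, in electronic energy.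

Where does the step lead? The step ends with a reaction energy that comes to -16.6 kcal/mol between the minima at the two ends of the path, in electronic energy at B3LYP-D3(BJ)/def2-SVP in the gas phase. The same ends give a reaction energy that comes to -19.8 kcal/mol between the minima at the two ends of the path, in electronic energy at ωB97M-V/def2-TZVP//B3LYP-D3(BJ)/def2-SVP in the gas phase. The two sides also show a reaction energy that comes to -27.0 kcal/mol between the separate, relaxed molecules of the two sides, in electronic energy at ωB97M-V/def2-TZVP//B3LYP-D3(BJ)/def2-SVP in the gas phase. The blind forecast of -14.0 kcal/mol for the reaction energy in electronic energy between the separate, relaxed molecules of the two sides at ωB97M-V/def2-TZVP//B3LYP-D3(BJ)/def2-SVP in the gas phase proved 13.0 kcal/mol too high.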